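Which bonds between the labelled atoms have to be made and broken in `COC/[C:9]([CH-:8][N+:3]#[C:1]C)=[N:4]\C>>COC[c:9]1[cH:8][n:3][c:1](C)[n:4]1C`?

As drawn, from left to right, this step is a ring closure of a C-imidoyl nitrile ylide to an imidazole.

One bond has to be made, C1-N4, and no bond breaks outright. Three further bonds change their order. Written with localised bonds in the product, C9-N4 drops to a single bond, C8-C9 rises to a double bond, and C1-N3 goes from the triple bond of the reactant to a double bond.

Now the reactant, read along its open chain, which runs from C1 through N3 and C8 to C9 and ends at N4. C1 carries a methyl group and is triply bonded to N3, and N3 bears the formal positive charge. C8 bears one hydrogen and the formal negative charge, so the molecule as a whole is neutral. C9 carries the methoxymethyl group, a methylene joined through oxygen to a methyl group, and it is doubly bonded to N4. N4 carries a methyl group. The two reacting ends of the chain are therefore C1 and N4, each with a methyl group on it.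

The new bond C1-N4 closes a five-membered ring made up of C1, N3, C8, C9 and N4, and the two formal charges are gone. N4 now bears three single bonds, to C1, to C9 and to its methyl group, while N3 has no substituent beyond its two ring neighbours.

On geometries from B3LYP-D3(BJ)/def2-SVP throughout: electronic energies in the gas phase, with barriers from the reactant at its lowest located minimum.

This step's barrier is 1.5 kcal/mol at B3LYP-D3(BJ)/def2-SVP and 2.1 kcal/mol at B3LYP-D3(BJ)/def2-TZVP: it moves by +0.6 kcal/mol.

Among the 42 steps of its class computed alike the median move is +0.4 kcal/mol; between -0.1 kcal/mol and +0.7 kcal/mol lie eight of ten: this step lies inside that span.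

Between B3LYP-D3(BJ)/def2-SVP and B3LYP-D3(BJ)/def2-TZVP the class's median move is small, +0.4 kcal/mol: on a next step of this class computed alike it is the allowance that counts: 0.5 kcal/mol around the barrier at B3LYP-D3(BJ)/def2-SVP with the median added, as in eight of ten or more of these steps.

For this step too the sum came within the allowance: 1.9 kcal/mol, 0.2 kcal/mol from its barrier at B3LYP-D3(BJ)/def2-TZVP; with nothing added the two barriers lie 0.6 kcal/mol apart; this step is itself among the 42 steps counted.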